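The bonds to be made in `COC(=O)[C:1](C)=[N+:8]=[N-:7].C[C:5](C)=[N:6]C(F)(F)F>>COC(=O)[C@@:1]1(C)[N:8]=[N:7][N:6](C(F)(F)F)[C:5]1(C)C` are two, C1-C5 and N7-N6, and none is drawn as breaking outright. C1 carries the ester group and a methyl group, C5 carries two methyl groups, and N6 bears the trifluoromethyl group. Each of C1-N8 and C5-N6 drops to a single bond, while N8-N7 is drawn double on both sides. The product as drawn holds a ring of five atoms: C1, N8, N7, N6 and C5.

The step drawn here, read from left to right, is a 1,3-dipolar cycloaddition of a diazo compound to an imine.

The saddle point and the minima on both sides were optimised at B3LYP-D3(BJ)/def2-SVP, and every other level in this discussion is a single point on those structures. At the saddle point the reacting atoms form a ring of five atoms, and the ester carbonyl group is s-trans to the C1-N8 bond. Two questions stand open. How high is the barrier at the geometry's own level, and what is the reaction energy there? And what does each of the other levels give for these two quantities, with what shift in the barrier?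

The level is B3LYP-D3(BJ)/def2-SVP in the gas phase, the energies are given in electronic energy and a barrier is counted from the separated molecules, unless something else is named. For the step as drawn, the calculation yields a barrier of 16.0 kcal/mol at B3LYP-D3(BJ)/def2-SVP in the gas phase, in electronic energy, above the separated molecules. Formation of the ring comes with a reaction energy of -12.3 kcal/mol at B3LYP-D3(BJ)/def2-SVP in the gas phase, in electronic energy, between the separate, relaxed molecules of the two sides.

What remains of the barrier once the dispersion term is taken out of the energy? Its removal leaves a barrier of 27.7 kcal/mol at B3LYP/def2-SVP//B3LYP-D3(BJ)/def2-SVP in the gas phase, in electronic energy, above the separated molecules. At B3LYP-D3(BJ)/def2-SVP, in electronic energy, the D3(BJ) dispersion term lowers the barrier, counted from the separated molecules, by 11.7 kcal/mol. For formation of the ring, this level has a reaction energy of -1.1 kcal/mol at B3LYP/def2-SVP//B3LYP-D3(BJ)/def2-SVP in the gas phase, in electronic energy, between the separate, relaxed molecules of the two sides.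

A change of basis set comes next, with the dispersion term still absent. That single point gives a barrier of 26.6 kcal/mol at B3LYP/6-31G(d)//B3LYP-D3(BJ)/def2-SVP in the gas phase, in electronic energy, above the separated molecules. In electronic energy in the gas phase, the change from B3LYP-D3(BJ)/def2-SVP to B3LYP/6-31G(d)//B3LYP-D3(BJ)/def2-SVP raises the barrier, counted from the separated molecules, by 10.6 kcal/mol. Formation of the ring is then assigned a reaction energy of -1.4 kcal/mol at B3LYP/6-31G(d)//B3LYP-D3(BJ)/def2-SVP in the gas phase, in electronic energy, between the separate, relaxed molecules of the two sides.

Three levels remain, each with a functional and a basis set of its own choosing. The next of them places the saddle point at a barrier of 17.4 kcal/mol at M06-2X/6-311+G(d,p)//B3LYP-D3(BJ)/def2-SVP in the gas phase, in electronic energy, above the separated molecules, and the ring product comes with a reaction energy of -15.1 kcal/mol at M06-2X/6-311+G(d,p)//B3LYP-D3(BJ)/def2-SVP in the gas phase, in electronic energy, between the separate, relaxed molecules of the two sides. In electronic energy in the gas phase, the change from B3LYP-D3(BJ)/def2-SVP to M06-2X/6-311+G(d,p)//B3LYP-D3(BJ)/def2-SVP raises the barrier, counted from the separated molecules, by 1.4 kcal/mol.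

Keeping that basis set and changing the functional, the calculation arrives at a barrier of 19.4 kcal/mol at ωB97X-D/6-311+G(d,p)//B3LYP-D3(BJ)/def2-SVP in the gas phase, in electronic energy, above the separated molecules, beside a reaction energy of -14.8 kcal/mol at ωB97X-D/6-311+G(d,p)//B3LYP-D3(BJ)/def2-SVP in the gas phase, in electronic energy, between the separate, relaxed molecules of the two sides. In electronic energy in the gas phase, the change from B3LYP-D3(BJ)/def2-SVP to ωB97X-D/6-311+G(d,p)//B3LYP-D3(BJ)/def2-SVP raises the barrier, counted from the separated molecules, by 3.4 kcal/mol.

The remaining level pairs another functional with another basis set, and it shows a barrier of 18.9 kcal/mol at ωB97M-V/def2-TZVP//B3LYP-D3(BJ)/def2-SVP in the gas phase, in electronic energy, above the separated molecules, along with a reaction energy of -15.7 kcal/mol at ωB97M-V/def2-TZVP//B3LYP-D3(BJ)/def2-SVP in the gas phase, in electronic energy, between the separate, relaxed molecules of the two sides. In electronic energy in the gas phase, the change from B3LYP-D3(BJ)/def2-SVP to ωB97M-V/def2-TZVP//B3LYP-D3(BJ)/def2-SVP raises the barrier, counted from the separated molecules, by 2.9 kcal/mol.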